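Start with the groups on the reacting atoms in `N#Cc1ccc([C@H:4]([CH:5]=[CH2:1])[O:3][C:9](C(Cl)(Cl)Cl)=[NH:2])cc1>>N#Cc1ccc(/[CH:4]=[CH:5]\[CH2:1][NH:2][C:9](C(Cl)(Cl)Cl)=[O:3])cc1`: C4 carries a benzene ring with a cyano group para to it, one hydrogen, a vinyl group through C5, and the oxygen O3, while C9 carries a trichloromethyl group. The step drawn here, read from left to right, is a [3,3]-sigmatropic rearrangement of an allylic imidate to an amide (the Overman type). The left-hand molecule is an imidate: O3 links C4 to C9, and C9 is double-bonded to N2, which holds one hydrogen. C4 is a stereocentre as drawn, with four different groups on it, and C1 is the methylene end of the vinyl group. Six atoms make up the reacting chain, running N2, C9, O3, C4, C5, C1, and at the transition state they form a ring with a boat shape. The right-hand molecule is an amide, with N2 sitting between C9 and C1. Its alkene lies between C4 and C5, each with one hydrogen, and the benzene ring on C4 and the methylene carbon C1 on C5 stand cis across it. C4 is no longer a stereocentre on this side. The new bond is N2-C1, between the nitrogen and the methylene end. O3-C4 breaks, which takes the oxygen off the carbon bearing the benzene ring. C9-O3 rises to a double bond and N2-C9 drops to a single bond. C4-C5 rises to a double bond and C5-C1 drops to a single bond. Each reaction energy is taken between the reactant and the product, each at its lowest located minimum; all energies are electronic energies in the gas phase; both levels are run on one set of geometries, from B3LYP-D3(BJ)/def2-SVP. For this step the calculation gives a reaction energy of -25.0 kcal/mol at B3LYP-D3(BJ)/def2-SVP and of -21.7 kcal/mol at B3LYP-D3(BJ)/def2-TZVP; the shift is +3.3 kcal/mol. In this class, with 279 steps counted, the same change of level shifts the reaction energy by +1.6 kcal/mol in the median, by +0.6 kcal/mol to +2.5 kcal/mol in eight of ten; among those counted, this step lies over that span. As to a further step of the class, the reaction energy at B3LYP-D3(BJ)/def2-TZVP is estimated as the one at B3LYP-D3(BJ)/def2-SVP plus 1.6 kcal/mol, with a margin of 1.0 kcal/mol (how far that span reaches from its median); the margin tells how well the one level can stand in for the other in this class, not how accurate either is. This step by the rule: -25.0 kcal/mol plus 1.6 kcal/mol comes to -23.4 kcal/mol, where B3LYP-D3(BJ)/def2-TZVP gives -21.7 kcal/mol, 1.7 kcal/mol away, outside the margin.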